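`CO/C([CH+:2][CH:1]=[CH2:5])=[CH:7]\[c:8]1ccccc1`

The bonds at stake are C5-C7, which has to be made, and C5-C1, which starts as a double bond, in this step: `CO/C([CH+:2][CH:1]=[CH2:5])=[CH:7]\[c:8]1ccccc1>>COC1=[CH:2][CH+:1][CH2:5][C@@H:7]1[c:8]1ccccc1`. As drawn, from left to right, this step is a 4 pi electrocyclic ring closure of a pentadienyl cation.

The reactant is an open-chain cation with five carbons in its chain. Reading along it from one end, C5 is a methylene end, double-bonded to C1. C1 carries one hydrogen and is joined to C2. C2 carries one hydrogen and the formal positive charge. Next to C2 comes the fourth carbon of the chain, which has no label in the drawing and bears a methoxy group. That carbon is double-bonded to C7, the other end of the chain, and C7 carries one hydrogen and a phenyl group, attached through C8. As drawn, the methoxy group and the phenyl group stand on the same side of that double bond. The two ends of the chain, C5 and C7, are the atoms that have to meet.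

C5-C7 forms and closes a ring of five carbons, and C5-C1 drops to a single bond, as does the bond between C7 and the methoxy-bearing carbon. In the product, C7 is a stereocentre bearing the phenyl group, drawn as one enantiomer, C1 bears the formal positive charge, and the ring double bond runs from the methoxy-bearing carbon to C2.

Electronic energies in the gas phase, barriers from the reactant at its lowest located minimum; both levels on geometries from B3LYP-D3(BJ)/def2-SVP. This step's barrier is 8.8 kcal/mol at B3LYP-D3(BJ)/def2-SVP and 8.7 kcal/mol at B3LYP-D3(BJ)/def2-TZVP: it moves by -0.1 kcal/mol. Eight of ten of the 87 steps of its class computed alike show a move between -0.8 kcal/mol and +0.4 kcal/mol, with a median of +0.1 kcal/mol: this step lies inside that span. A small median move, +0.1 kcal/mol: what counts on a next step of this class computed alike is the allowance, 0.9 kcal/mol around the barrier at B3LYP-D3(BJ)/def2-SVP with the median added: it held in eight of ten or more of these steps. On this step itself 8.8 kcal/mol with the median added gives 8.9 kcal/mol, 0.2 kcal/mol from the 8.7 kcal/mol at B3LYP-D3(BJ)/def2-TZVP: within that allowance; with nothing added the two barriers lie 0.1 kcal/mol apart; this step is one of the 87 steps counted.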